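We begin at the board with the step as drawn: `[H]/N=[C:8](C)\[N:9]=[CH:3]\C=C>>[H]/N=[CH:8]\C.C=C[C:3]#[N:9]`. The forecaster thought of a fragmentation of one molecule, in which the chain would sever and a hydrogen would migrate across a single atom. Let us read the labels. H3 is bonded to C3, which also carries the vinyl group. C8 carries the methyl group and the imine nitrogen, and N9 joins C8 to C3. The bond H3-C3 breaks, a new bond C8-H3 forms, and C8-N9 breaks. The C3-N9 double bond of the reactant is drawn as the triple bond of the cyano group in the product. The reacting atoms C8, N9, C3 and H3 make a ring of four atoms at the transition state.

The forecaster reasoned that a four-centre hydrogen transfer between two carbons would be awkward in its geometry. The hydrogen would have to stand roughly on a line between C3 and C8, with those two carbons held close by the bridging N9. The forecaster expected angles at H3 and N9 far from ideal, and it expected poor overlap along the path of the hydrogen. The forecaster thought that this geometry would set the height of the barrier. It reasoned that the vinyl group on C3 would conjugate with the emerging cyano group. It thought that the methyl group and the imine nitrogen on C8 would stabilise that carbon as it gained the hydrogen and lost N9. The forecaster judged that none of this would ease the four-centre arrangement. It reasoned that the step would give up the extended conjugation of the reactant and break a fairly strong carbon-nitrogen bond, and it inferred that this would push the transition state toward the middle of the path. It expected a stretched C8-N9 bond and a lengthened H3-C3 bond, with the hydrogen roughly midway between the two carbons. It concluded that the transition state would be central. The forecaster guessed a figure for the barrier and for each of those two lengths.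

Now we turn to the calculation, and we take the height of the climb. Energies are given in electronic energy at ωB97M-V/def2-TZVP//B3LYP-D3(BJ)/def2-SVP in the gas phase, unless something else is named, and a barrier is counted from the minimum at the reactant end of the path. For this step the calculation gives a 94.8 kcal/mol barrier in electronic energy above the minimum at the reactant end of the path at ωB97M-V/def2-TZVP//B3LYP-D3(BJ)/def2-SVP in the gas phase. The blind forecast of 62.0 kcal/mol for the barrier in electronic energy above the minimum at the reactant end of the path at ωB97M-V/def2-TZVP//B3LYP-D3(BJ)/def2-SVP in the gas phase came out 32.8 kcal/mol too low.

Next we take the two stretched bonds one at a time. On the carbon that gives up the hydrogen we have H3-C3 measuring 1.11 Å at the reactant end of the path and H3-C3 measuring 1.36 Å at the transition state. The forecast of 1.35 Å for H3-C3 came out 0.01 Å too short, which counts as a hit. Across the chain, the bond that severs has C8-N9 measuring 1.41 Å at the reactant end of the path and C8-N9 measuring 2.08 Å at the transition state. The forecast of 1.95 Å for C8-N9 came out 0.13 Å too short, which counts as a hit. For the new bond we have C8-H3 measuring 1.48 Å and C8-H3 measuring 1.10 Å at the product end of the path. H3-C3 at the transition state, 1.36 Å, is shorter than C8-H3, 1.48 Å.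

The saddle point carries a single imaginary frequency of 1325i cm-1, and the path has a single stage. Which bonds stretch in that mode? Of the stretching of the three forming and breaking bonds in the imaginary mode, C8-H3 makes up 50%; of the stretching of the three forming and breaking bonds in the imaginary mode, H3-C3 makes up 49%; of the stretching of the three forming and breaking bonds in the imaginary mode, C8-N9 makes up 1%.

What about the electrons and the bonds themselves? Charges are IAO charges and bond orders are Wiberg bond orders in the IAO basis, at B3LYP-D3(BJ)/def2-SVP. The migrating hydrogen has a charge of 0.11 e on H3 at the reactant end of the path and then a charge of 0.03 e on H3 at the transition state. The bridging nitrogen has a charge of -0.27 e on N9 at the reactant end of the path and then a charge of -0.36 e on N9 at the transition state. At the saddle point the three bonds carry a C8-H3 bond order of 0.38, an H3-C3 bond order of 0.46 and a C8-N9 bond order of 0.40. Alongside them the cyano group in the making has a C3-N9 bond order of 2.20. The bond order of H3-C3 at the transition state, 0.46, is larger than that of C8-N9, 0.40. How far have the bonds come? C8-H3 has covered 41% of the way to its product bond order at the transition state; H3-C3 has covered 50% of the way to its product bond order; C8-N9 has covered 63% of the way to its product bond order. C8-N9 is further along than C8-H3 at the transition state. On average the three forming and breaking bonds stand at 51% of their change in bond order at the transition state. The three bonds also give a synchronicity of 0.88 at the transition state. Turning to the shape of the saddle point as a whole, the blind forecast that the transition state would be central holds: the transition state is central.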